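`COC(=O)Oc1ccc([C:3]#[N+:4][S-:7])cc1.Br[C:2]#[CH:9]`

Two bonds have to be made, C3-C2 and S7-C9, and two triple bonds, C3-N4 and C2-C9, have to give way to double bonds, in `COC(=O)Oc1ccc([C:3]#[N+:4][S-:7])cc1.Br[C:2]#[CH:9]>>COC(=O)Oc1ccc(-[c:3]2[n:4][s:7][cH:9][c:2]2Br)cc1`. As drawn, from left to right, this step is a 1,3-dipolar cycloaddition of a nitrile sulfide to an alkyne.

The nitrile sulfide is `COC(=O)Oc1ccc([C:3]#[N+:4][S-:7])cc1`. Its reacting chain runs from C3 through N4 to S7. C3 is joined to N4 by a triple bond, N4 carries the formal positive charge, and S7, at the end of the chain, carries the formal negative charge and bears no substituent. C3 bears a benzene ring as its one substituent. At the para position of that ring, an oxygen atom links it to a methoxycarbonyl group, which makes a methyl carbonate. This group lies outside the bonds that change.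

The alkyne is `[CH:9]#[C:2]Br`, a molecule of two carbon atoms joined by a triple bond. C2 bears the bromine atom and C9 bears the hydrogen atom, so the two ends of the alkyne differ. The reaction as drawn pairs them in one particular way: C3 bonds to the bromine-bearing C2, and S7 bonds to the hydrogen-bearing C9. The opposite pairing of the alkyne's ends is no part of this step.

The product, `COC(=O)Oc1ccc(-[c:3]2[n:4][s:7][cH:9][c:2]2Br)cc1`, holds a new five-membered ring made up of C3, N4, S7, C9 and C2. In it C3 bears the benzene ring, C2 keeps its bromine atom, C9 keeps its hydrogen atom, and the formal charges on N4 and S7 are gone.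

Counted from the separated molecules: electronic energies, gas phase, geometries from B3LYP-D3(BJ)/def2-SVP throughout. Between B3LYP/def2-SVP and B3LYP-D3(BJ)/def2-SVP this step's barrier moves by -8.4 kcal/mol: from 16.0 kcal/mol to 7.6 kcal/mol. Its class, 298 steps computed alike, has a median of -8.1 kcal/mol for that change, with eight of ten from -10.0 kcal/mol to -6.1 kcal/mol: this step lies inside that span. What to allow for on a next step of this class computed alike: 2.0 kcal/mol around the barrier at B3LYP/def2-SVP with the class's median added, as in eight of ten or more of these steps. Tried on this step: 7.9 kcal/mol expected, 7.6 kcal/mol found at B3LYP-D3(BJ)/def2-SVP: off by 0.3 kcal/mol, inside the allowance.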